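`C=CC[N+:9](=[CH2:1])[O-:3].C1CC1[CH:8]=[CH2:6]>>C=CC[N:9]1[CH2:1][C@H:8](C2CC2)[CH2:6][O:3]1`

`C=CC[N+:9](=[CH2:1])[O-:3].CC(=O)N[CH:8]=[CH2:6]>>C=CC[N:9]1[CH2:1][C@H:8](NC(C)=O)[CH2:6][O:3]1`

As drawn, from left to right, either reaction is a 1,3-dipolar cycloaddition of a nitrone to an alkene.

The single change between the two structures is the group on C8 of the alkene: a cyclopropyl group in the cyclopropyl member, and an acetamido group, attached through its nitrogen, in the acetamido member. The nitrone is the same molecule in both reactions. Its nitrogen, N9, carries a formal positive charge and bears an allyl group, whose own double bond is drawn unchanged on both sides of the arrow. N9 is also bonded to O3, which carries a formal negative charge, and it is doubly bonded to the methylene carbon C1. In the alkene partner, C8 is doubly bonded to the terminal methylene carbon C6. In both members two new bonds form, C1-C8 and O3-C6, while C1-N9 and C8-C6 each drop to a single bond. As drawn, no pair of bonded atoms comes apart. C8 is one end of the new C1-C8 bond, and the varied group stands directly on that atom. Each product is an isoxazolidine, a saturated five-membered ring made up of N9, C1, C8, C6 and O3, in which N9 and O3 remain bonded to each other. The allyl group stays on N9 and the varied group on C8.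

Two barriers that lie 1.0 kcal/mol or less apart count as too close to call; all barriers here come from one level, B3LYP-D3(BJ)/def2-SVP, in the gas phase; one set of geometries, from B3LYP-D3(BJ)/def2-SVP, serves both kinds of energy, and the harmonic frequencies come from there too; for either member a barrier is the height above the separated molecules; 298.15 K and 1 atm, ideal gas, are the conditions of the free energies; from two separated molecules a barrier in free energy also counts the free motion that is lost when the two move as one at the saddle point, which the electronic energy leaves out. Each member's transition state is the endo one; the exo paths are not compared here.

In electronic energy the barrier is 9.1 kcal/mol for the cyclopropyl member and 10.7 kcal/mol for the acetamido member; the cyclopropyl member's is the lower by 1.6 kcal/mol.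

For the cyclopropyl member the barrier in free energy is 23.8 kcal/mol, for the acetamido member it is 27.0 kcal/mol; the gap is 3.2 kcal/mol, and the lower barrier is the cyclopropyl member's.

The change from electronic energy to free energy moves the cyclopropyl member's barrier by +14.7 kcal/mol and the acetamido member's by +16.3 kcal/mol; the gap, the acetamido member's barrier less the cyclopropyl member's, goes from +1.6 kcal/mol to +3.2 kcal/mol: a move of 1.6 kcal/mol.

Across 211 counted pairs of 286 reactions in this class, the sizes of the moves have these medians: 14.6 kcal/mol for a barrier, 0.5 kcal/mol for a gap; for eight of ten gaps the move is 0.8 kcal/mol or less; counted over the 136 pairs whose gap is called in electronic energy: the same order in free energy in 116, the other order in none, too close to call in 20; the count takes in this pair too.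

For a further pair of this class, the gap in electronic energy carries over to free energy as it is, within 0.8 kcal/mol in eight cases of ten; a single barrier is another matter: its median move, 14.6 kcal/mol, is at least twice the gap's, 0.5 kcal/mol; what is counted is what the change of the kind of energy does to a pair's gap, not the error of the harmonic treatment.

With 1.6 kcal/mol, the move of this pair's gap lies beyond the allowance of 0.8 kcal/mol; and the order stands: the lower barrier is the cyclopropyl member's in electronic energy and in free energy.

How often such an estimate holds was counted on some computed cases of the class; for further cases it may hold less often.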